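Of the bonds in `Clc1cccc([N+:8]([CH-:5][CH:6]=[CH2:4])=[CH2:1])c1>>Clc1cccc([N:8]2[CH:5]=[CH:6][CH2:4][CH2:1]2)c1`, C1-C4 is the one that has to be made, and none has to be broken outright. C1 is the methylene end joined by a double bond to N8, and N8 bears the formal positive charge. C4 is the methylene end of the vinyl group on C5, and C5 bears the formal negative charge. C5-C6 rises to a double bond. N8-C1 drops to a single bond, and so does C6-C4. The product carries no formal charges: it is a five-membered ring holding the nitrogen, and the chlorine-bearing benzene ring stays attached to that nitrogen.

The step drawn here, read from left to right, is a 1,5-electrocyclisation of a C-vinyl azomethine ylide.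

Two questions are open. How high does the saddle point stand above the reactant? And is that height one number, or does it move as one kind of energy gives way to the next?

A first number needs a convention: unless something else is named, an energy here is an electronic energy at ωB97M-V/def2-TZVP on geometries from B3LYP-D3(BJ)/def2-SVP in the gas phase, and a barrier is counted from the reactant at its lowest located minimum. On this footing the step has a barrier in electronic energy above the reactant at its lowest located minimum at ωB97M-V/def2-TZVP//B3LYP-D3(BJ)/def2-SVP in the gas phase that comes to 7.1 kcal/mol.

That bare electronic figure is the start of a ladder. The next rung is a barrier in electronic energy with zero-point energy above the reactant at its lowest located minimum at ωB97M-V/def2-TZVP//B3LYP-D3(BJ)/def2-SVP in the gas phase that comes to 7.5 kcal/mol. Stated as a shift, going from electronic energy to electronic energy with zero-point energy at B3LYP-D3(BJ)/def2-SVP in the gas phase moves the barrier, counted from the reactant at its lowest located minimum, by 0.4 kcal/mol, which counts as about the same.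

Enthalpy is the following kind. The enthalpy of activation is the heat taken up at constant pressure in going from the reactant to the saddle point. The calculation places here a barrier in enthalpy above the reactant at its lowest located minimum at ωB97M-V/def2-TZVP//B3LYP-D3(BJ)/def2-SVP in the gas phase that comes to 6.8 kcal/mol. As a shift, going from electronic energy to enthalpy at B3LYP-D3(BJ)/def2-SVP in the gas phase moves the barrier, counted from the reactant at its lowest located minimum, by 0.3 kcal/mol, which counts as about the same.

Free energy comes next, and its harmonic form at the gas-phase pressure standard gives a barrier in free energy (harmonic, 1 atm) above the reactant at its lowest located minimum at ωB97M-V/def2-TZVP//B3LYP-D3(BJ)/def2-SVP in the gas phase that comes to 8.3 kcal/mol. Stated as a shift, going from electronic energy to free energy (harmonic, 1 atm) at B3LYP-D3(BJ)/def2-SVP in the gas phase raises the barrier, counted from the reactant at its lowest located minimum, by 1.2 kcal/mol.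

The treatment of the low modes is a further setting, and the saddle point then stands at a barrier in free energy (low modes after Grimme, 1 atm) above the reactant at its lowest located minimum at ωB97M-V/def2-TZVP//B3LYP-D3(BJ)/def2-SVP in the gas phase that comes to 8.1 kcal/mol.

The standard state is the last setting on this ladder. In its molar form, the harmonic treatment has a barrier in free energy (harmonic, 1 M) above the reactant at its lowest located minimum at ωB97M-V/def2-TZVP//B3LYP-D3(BJ)/def2-SVP in the gas phase that comes to 8.3 kcal/mol. Beside it stands a barrier in free energy (low modes after Grimme, 1 M) above the reactant at its lowest located minimum at ωB97M-V/def2-TZVP//B3LYP-D3(BJ)/def2-SVP in the gas phase that comes to 8.1 kcal/mol.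

There remains the end of the path, the closed ring.

The step has a -49.3 kcal/mol reaction energy in electronic energy between the minima at the two ends of the path at ωB97M-V/def2-TZVP//B3LYP-D3(BJ)/def2-SVP in the gas phase.

The calculation also has a -44.0 kcal/mol reaction energy in electronic energy between the minima at the two ends of the path at B3LYP-D3(BJ)/def2-SVP in the gas phase.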